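In `COC(=O)[N-:3][N+:6](C)=[CH2:4].C/[CH:1]=[CH:2]/C>>COC(=O)[N:3]1[N:6](C)[CH2:4][C@@H:1](C)[C@@H:2]1C` the bonds to make are C4-C1 and N3-C2. On the way C4-N6 drops to a single bond and C1-C2 drops to a single bond. On the left stands a neutral molecule with two formal charges: N3 carries the negative one and the methyl ester group, while N6 carries the positive one and a methyl group and is double-bonded to the methylene end, C4. Its partner is a plain alkene, drawn trans, with a methyl group on each of C1 and C2. N3 and N6 stay joined, so the two new bonds tie the ends of the chain C4, N6, N3 to the two alkene carbons. The product is a five-membered ring. As drawn, from left to right, this step is a 1,3-dipolar cycloaddition of an azomethine imine to an alkene.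

The structures come from B3LYP-D3(BJ)/def2-SVP: the saddle point and the minima on both sides were optimised there, and every other level here is a single point on those structures. A chemist planning around this step wants a few plain answers. How much energy stands between the starting molecules and the saddle point? How much of that answer hangs on where the counting starts? What does each level give, and how far apart do the levels stand?

Unless the sentence names something else, read every energy as electronic energy at B3LYP-D3(BJ)/def2-SVP in the gas phase and every barrier as measured from the separated molecules. The climb to the saddle point comes out as a barrier that comes to 1.3 kcal/mol in electronic energy above the separated molecules at B3LYP-D3(BJ)/def2-SVP in the gas phase. The same saddle point also carries a barrier that comes to 8.3 kcal/mol in electronic energy above the complex of the two partners at B3LYP-D3(BJ)/def2-SVP in the gas phase. Counted from the complex of the two partners the barrier in electronic energy at B3LYP-D3(BJ)/def2-SVP in the gas phase is 7.0 kcal/mol higher than counted from the separated molecules. Keep basis-set superposition in mind: with a double-zeta basis, partners that sit close use each other's basis functions, so the complex and the saddle point both come out a few kcal/mol too low relative to the separated molecules.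

Now the other levels, taken one basis set after the other. Next comes a barrier that comes to 3.5 kcal/mol in electronic energy above the separated molecules at ωB97X-D/def2-SVP//B3LYP-D3(BJ)/def2-SVP in the gas phase. Changing the basis set on that method brings a barrier that comes to 5.9 kcal/mol in electronic energy above the separated molecules at ωB97X-D/6-311+G(d,p)//B3LYP-D3(BJ)/def2-SVP in the gas phase.

Now the reaction energies, which tell what the whole step gives back on its way to the ring. The level of the geometry gives a -50.0 kcal/mol reaction energy in electronic energy between the separate, relaxed molecules of the two sides at B3LYP-D3(BJ)/def2-SVP in the gas phase. The first single-point level gives a -59.4 kcal/mol reaction energy in electronic energy between the separate, relaxed molecules of the two sides at ωB97X-D/def2-SVP//B3LYP-D3(BJ)/def2-SVP in the gas phase. The second one gives a -53.5 kcal/mol reaction energy in electronic energy between the separate, relaxed molecules of the two sides at ωB97X-D/6-311+G(d,p)//B3LYP-D3(BJ)/def2-SVP in the gas phase.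

That leaves the barrier once more, this time as a difference from the level of the geometry, in the same order. With B3LYP-D3(BJ)/def2-SVP as the reference, ωB97X-D/def2-SVP//B3LYP-D3(BJ)/def2-SVP gives a barrier, counted from the separated molecules, that is 2.2 kcal/mol higher, in electronic energy in the gas phase. For the other basis set, with B3LYP-D3(BJ)/def2-SVP as the reference, ωB97X-D/6-311+G(d,p)//B3LYP-D3(BJ)/def2-SVP gives a barrier, counted from the separated molecules, that is 4.6 kcal/mol higher, in electronic energy in the gas phase.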